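`F/[CH:9]=[CH:4]/[CH:6]=[CH2:8].C[C:7]#[C:2]C#N`

The bonds to make are C8-C2 and C9-C7, in the reaction drawn as `F/[CH:9]=[CH:4]/[CH:6]=[CH2:8].C[C:7]#[C:2]C#N>>C[C:7]1=[C:2](C#N)[CH2:8][CH:6]=[CH:4][C@@H:9]1F`. In the same step C4-C9 drops to a single bond, C8-C6 drops to a single bond, C6-C4 rises to a double bond, and C2-C7 goes from a triple to a double bond. The new ring holds six carbons, C2, C7, C9, C4, C6 and C8, with fluorine on C9, the methyl group on C7 and the cyano group on C2. As drawn, from left to right, this step is a Diels-Alder reaction with an alkyne as the dienophile. At the saddle point the reacting atoms form a ring of six atoms.

Open questions. How high does that saddle point stand above the two separated molecules? Is "the barrier" one number at all, or several, depending on the kind of energy quoted? Which way does each step along the ladder of energies go, and how far?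

The convention for these notes: energies are given in electronic energy at ωB97M-V/def2-TZVP//B3LYP-D3(BJ)/def2-SVP in the gas phase and a barrier is counted from the separated molecules, unless something else is named. The bare number for this saddle point is a barrier that comes to 21.8 kcal/mol above the separated molecules, in electronic energy at ωB97M-V/def2-TZVP//B3LYP-D3(BJ)/def2-SVP in the gas phase.

Same structures, next rung. The zero-point term comes in, and the step has a barrier that comes to 23.1 kcal/mol above the separated molecules, in electronic energy with zero-point energy at ωB97M-V/def2-TZVP//B3LYP-D3(BJ)/def2-SVP in the gas phase. Enthalpy is the rung above that, with a barrier that comes to 22.3 kcal/mol above the separated molecules, in enthalpy at ωB97M-V/def2-TZVP//B3LYP-D3(BJ)/def2-SVP in the gas phase.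

Now free energy, in its plain harmonic form, where the calculation has a barrier that comes to 35.0 kcal/mol above the separated molecules, in free energy (harmonic, 1 atm) at ωB97M-V/def2-TZVP//B3LYP-D3(BJ)/def2-SVP in the gas phase. Swapping the treatment of the low modes brings a barrier that comes to 35.3 kcal/mol above the separated molecules, in free energy (low modes after Grimme, 1 atm) at ωB97M-V/def2-TZVP//B3LYP-D3(BJ)/def2-SVP in the gas phase.

One rung remains. The standard state of a free energy is the reference concentration or pressure at which every species is counted, and for dissolved species that reference is a fixed molar concentration. On that reference the harmonic treatment carries a barrier that comes to 33.1 kcal/mol above the separated molecules, in free energy (harmonic, 1 M) at ωB97M-V/def2-TZVP//B3LYP-D3(BJ)/def2-SVP in the gas phase. The low-mode treatment on the same reference carries a barrier that comes to 33.4 kcal/mol above the separated molecules, in free energy (low modes after Grimme, 1 M) at ωB97M-V/def2-TZVP//B3LYP-D3(BJ)/def2-SVP in the gas phase.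

Where does the step lead? The step has a -59.3 kcal/mol reaction energy between the minima at the two ends of the path, in electronic energy at B3LYP-D3(BJ)/def2-SVP in the gas phase. The same step has a -62.9 kcal/mol reaction energy between the minima at the two ends of the path, in electronic energy at ωB97M-V/def2-TZVP//B3LYP-D3(BJ)/def2-SVP in the gas phase.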